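`C=CC[N+:5](=[CH2:4])[O-:8].CO[C:2](C)=[CH2:9]>>C=CC[N:5]1[CH2:4][CH2:9][C@@:2](C)(OC)[O:8]1`

`C=CC[N+:5](=[CH2:4])[O-:8].C[C:2](C(F)(F)F)=[CH2:9]>>C=CC[N:5]1[CH2:4][CH2:9][C@:2](C)(C(F)(F)F)[O:8]1`

Each of the two reactions drawn here, read from left to right, is a 1,3-dipolar cycloaddition of a nitrone to an alkene.

The single change between the two structures is the group on C2 of the alkene: the methoxy member carries a methoxy group there, the trifluoromethyl member a trifluoromethyl group. The nitrone is the same in both members. Its nitrogen N5 bears an allyl group, is double-bonded to the methylene carbon C4 and single-bonded to the oxygen O8, with a formal positive charge on N5 and a formal negative charge on O8. In each alkene the methylene end C9 is double-bonded to C2, and C2 also bears a methyl group. In both members two bonds form, C4-C9 and O8-C2. C4-N5 drops to a single bond, C9-C2 drops to a single bond, and no bond breaks as drawn. The varied group stands directly on C2, an atom that gains a bond, the new one to O8. The allyl group stays on N5 and keeps its own double bond. Each product is a saturated five-membered ring of N5, C4, C9, C2 and O8. In it, C2 is a quaternary carbon bearing O8, C9, the methyl group and the varied group.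

All barriers here are electronic energies in the gas phase; the energies at both levels rest on the geometries optimised at B3LYP-D3(BJ)/def2-SVP; the zero of both barriers is the separated molecules; at 1.0 kcal/mol or less a gap counts as too close to call.

At B3LYP/def2-SVP one finds a barrier of 14.6 kcal/mol for the methoxy member and of 10.7 kcal/mol for the trifluoromethyl member, a gap of 3.9 kcal/mol with the trifluoromethyl member as the lower.

The methoxy member comes to a barrier of 6.5 kcal/mol at B3LYP-D3(BJ)/def2-SVP, the trifluoromethyl member to one of 2.7 kcal/mol; the gap is 3.8 kcal/mol, and the lower barrier is the trifluoromethyl member's.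

From B3LYP/def2-SVP to B3LYP-D3(BJ)/def2-SVP the methoxy member's barrier moves by -8.1 kcal/mol and the trifluoromethyl member's by -8.0 kcal/mol; the gap between the two, counted as the trifluoromethyl member's barrier less the methoxy member's, changes from -3.9 kcal/mol to -3.8 kcal/mol, by 0.1 kcal/mol.

For the 348 pairs counted in this class, which 443 reactions make up, the median size of a barrier's move is 8.8 kcal/mol, that of a gap's move 0.5 kcal/mol; 0.9 kcal/mol or less is the move of eight gaps in ten; where the gap is called at B3LYP/def2-SVP, in 245 pairs, the order holds at B3LYP-D3(BJ)/def2-SVP in 228, turns in none and is too close to call in 17; this pair is one of those counted.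

If a further pair of this class is in question, the gap at B3LYP-D3(BJ)/def2-SVP is estimated as the gap at B3LYP/def2-SVP, plus or minus 0.9 kcal/mol in eight cases of ten; the barriers themselves move at least twice as far: 8.8 kcal/mol in the median against 0.5 kcal/mol; how true either level is lies outside these numbers.

With 0.1 kcal/mol, the move of this pair's gap lies within the allowance of 0.9 kcal/mol; and the order stands: the lower barrier is the trifluoromethyl member's at B3LYP/def2-SVP and at B3LYP-D3(BJ)/def2-SVP.

How often such an estimate holds was counted on some computed cases of the class; for further cases it may hold less often.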